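`CC[N+:5](=[CH2:3])[O-:1].CO[C:2]#[CH:9]>>CC[N:5]1[CH2:3][C:2](OC)=[CH:9][O:1]1`

`COC(=O)C[N+:5](=[CH2:3])[O-:1].CO[C:2]#[CH:9]>>COC(=O)C[N:5]1[CH2:3][C:2](OC)=[CH:9][O:1]1`

Taken from left to right as drawn, the one reaction is a 1,3-dipolar cycloaddition of a nitrone to an alkyne and so is the other.

Both the ethyl member and the (methoxycarbonyl)methyl member start from one and the same alkyne, with a methoxy group on C2 and a hydrogen on C9. Its partner on the left-hand side of each member is a nitrone: C3 is a methylene end double-bonded to N5, and N5, formally positive, also carries O1, formally negative. On the right-hand side of each member stands one molecule, a five-membered ring running N5, C3, C2, C9, O1 and back to N5, with no formal charges. The ring closes through two new bonds: C3-C2 forms and O1-C9 forms. No pair of atoms comes apart in the drawing: C3-N5 drops to a single bond, and C2-C9, a triple bond on the left, is a double bond on the right. The one group that is changed is the substituent on N5: an ethyl group in the ethyl member, a (methoxycarbonyl)methyl group in the (methoxycarbonyl)methyl member. On both sides of each reaction it sits directly on N5, an atom whose bonds change, and in the (methoxycarbonyl)methyl member the ester group stands one methylene away from N5.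

Lower means more negative or less positive, and a lower member is named only where the two differ by more than 1.0 kcal/mol; structures are not part of the comparison: reactants and products are those of B3LYP-D3(BJ)/def2-SVP, and so are the harmonic frequencies; only the kind of energy changes; level and medium stay B3LYP-D3(BJ)/def2-SVP and the gas phase; for both members the reaction energy is taken between the separate, relaxed molecules of the two sides, right-hand side less left-hand side; the conditions behind a free energy are an ideal gas at 1 atm for each molecule, and 298.15 K; where two molecules become one, the free motion of two is traded for vibration in one, and the entropy so lost puts the reaction energy in free energy above the electronic one. In electronic energy, -53.6 kcal/mol is computed as the reaction energy of the ethyl member, -57.0 kcal/mol as that of the (methoxycarbonyl)methyl member: the (methoxycarbonyl)methyl member is lower in reaction energy by 3.4 kcal/mol. The ethyl member's reaction energy in free energy amounts to -36.3 kcal/mol, the (methoxycarbonyl)methyl member's to -38.7 kcal/mol, so that the (methoxycarbonyl)methyl member lies 2.4 kcal/mol lower. The (methoxycarbonyl)methyl member's reaction energy less the ethyl member's equals the energy of an exchange on paper, in which the (methoxycarbonyl)methyl member's reaction runs forwards and the ethyl member's backwards. From electronic energy to free energy, +17.3 kcal/mol is the shift of the ethyl member's reaction energy and +18.3 kcal/mol that of the (methoxycarbonyl)methyl member's; the difference reads -3.4 kcal/mol in electronic energy and -2.4 kcal/mol in free energy and so changes by 1.0 kcal/mol. Within the class (299 counted pairs from 305 reactions), by size, reaction energies shift by 16.8 kcal/mol in the median and differences change by 0.5 kcal/mol; eight in ten differences change by no more than 1.1 kcal/mol; of 191 pairs with a lower member in electronic energy, that member is still the lower in free energy in 175, the other one in none, and the call is too close in 16; that count includes this pair. If a further pair from the class is to be judged, the difference in free energy can be put equal to the one in electronic energy, a rule that is off by 1.1 kcal/mol or less eight times out of ten; the ranking is kept in 175 of 191 ranked pairs; single reaction energies are shifted at least twice as much, 16.8 kcal/mol against 0.5 kcal/mol in the median; the counts compare one setting with the other and give no verdict on the harmonic treatment. Held against that rule, this pair's difference changes by 1.0 kcal/mol, within the rule's 1.1 kcal/mol; and the (methoxycarbonyl)methyl member keeps the lower reaction energy from electronic energy to free energy.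

How often such an estimate holds was counted on some computed cases of the class; for further cases it may hold less often.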